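What sits at the reacting atoms? The step as drawn is `[CH:1]#[N+:2][CH2-:9].C[C:4]#[C:8]c1cccc([N+](=O)[O-])c1>>C[C:4]1=[C:8](c2cccc([N+](=O)[O-])c2)[CH:1]=[N:2][CH2:9]1`. The step drawn here, read from left to right, is a 1,3-dipolar cycloaddition of a nitrile ylide to an alkyne.

What is each molecule on the left? The nitrile ylide is a chain of three heavy atoms. C1 bears one hydrogen and a triple bond to N2, N2 carries the formal positive charge, and C9, a methylene end, carries the formal negative charge. The alkyne has its triple bond between C4 and C8. C4 bears a methyl group, and C8 bears a phenyl ring with a nitro group in the meta position.

What stands on the product side? A single molecule stands there, built on a five-membered ring of four carbons and one nitrogen. The ring carries no formal charge.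

Which bonds are new? Two bonds form. C1-C8 joins the hydrogen-bearing end of the ylide to the alkyne carbon that carries the aryl group. C9-C4 joins the methylene end of the ylide to the alkyne carbon that carries the methyl group.

Which bonds are gone? No pair of atoms bonded on the left stands apart on the right. C8-C4 is a triple bond in the alkyne and a double bond in the product. The carbon-nitrogen triple bond of the ylide likewise appears as a double bond in the ring.

A reaction energy is the difference between the separate, relaxed molecules of the two sides; all energies are electronic energies in the gas phase; the geometries come from B3LYP-D3(BJ)/def2-SVP and stay the same at both levels.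

The reaction energy of this step is -88.5 kcal/mol at M06-2X/def2-TZVP, -93.5 kcal/mol at ωB97M-V/def2-TZVP, a shift of -5.0 kcal/mol.

In this class, with 296 steps counted, the shift has a median of -4.8 kcal/mol, eight of ten from -5.7 kcal/mol to -4.2 kcal/mol; among those counted, this step lies inside that span.

For a further step of this class, the reaction energy at ωB97M-V/def2-TZVP is estimated as the one at M06-2X/def2-TZVP less 4.8 kcal/mol, give or take 0.9 kcal/mol (how far the span above reaches from its median); what the margin covers is the shift's spread among the counted steps, not the error of either level.

Worked on this step, -88.5 kcal/mol less 4.8 kcal/mol makes -93.3 kcal/mol, where ωB97M-V/def2-TZVP gives -93.5 kcal/mol; 0.2 kcal/mol apart, inside the margin.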